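Reading the groups at the reacting atoms straight off the drawing: `[H]/[N:6]=[CH:2]\N.C=C(C)[CH2:9][NH2:7]>>[H]/[N:7]=[CH:9]/C(=C)C.N[CH2:2][NH2:6]`. The steps of one class all share one pattern of changing bonds between the same elements; in this step a carbon-hydrogen bond forms, a hydrogen-nitrogen bond forms, a carbon-hydrogen bond breaks, a hydrogen-nitrogen bond breaks, a carbon-nitrogen single bond becomes a double bond and a carbon-nitrogen double bond becomes a single bond; the members are steps that start from two molecules, taken from a public data set and computed anew. The class takes in which changing bonds share an atom and leaves out all else in a structure; in size the members go up to 9 non-hydrogen atoms. One partner is formamidine: C2 carries one hydrogen and an amino group and is double-bonded to N6, which bears one hydrogen. The other partner is methallylamine, a primary amine. Its C9 is a methylene carbon that carries H9, a second hydrogen, N7 and an isopropenyl group, and N7 carries H7 and a second hydrogen. Two hydrogens cross between the partners. H9 moves from C9 to C2: H9-C9 breaks and C2-H9 forms. H7 moves from N7 to N6: H7-N7 breaks and N6-H7 forms. C9-N7 rises to a double bond and C2-N6 drops to a single bond. At the saddle point the reacting atoms form a ring of six atoms. New in the products are an imine and a diamine: C9 now bears one hydrogen and the isopropenyl group and is double-bonded to N7, which keeps one hydrogen, while C2 is now a methylene carbon between two amino groups, in methanediamine. On geometries from B3LYP-D3(BJ)/def2-SVP throughout: electronic energies in the gas phase, with barriers from the separated molecules. +1.3 kcal/mol: by so much this step's barrier moves from M06-2X/def2-TZVP, 45.6 kcal/mol, to ωB97M-V/def2-TZVP, 46.9 kcal/mol. That move has a median of +0.9 kcal/mol in its class (33 steps computed alike) and runs from -0.1 kcal/mol to +1.4 kcal/mol in eight of ten: this step lies inside that span. A median move of +0.9 kcal/mol is less than the scatter around it: the allowance counts for more than the median; for a next step of this class computed alike, add the class's median to its barrier at M06-2X/def2-TZVP and allow 1.0 kcal/mol either way for the barrier at ωB97M-V/def2-TZVP: the sum lay that near in eight of ten or more of the steps counted. If nothing is added, this step's barrier at M06-2X/def2-TZVP is 1.3 kcal/mol off the one at ωB97M-V/def2-TZVP; adding the median gives 46.5 kcal/mol and leaves 0.4 kcal/mol: within the allowance. This step belongs to the 33 steps counted.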